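I start with the two molecules as drawn. The alkene is `C[C:5](C)=[CH2:4]`. C5 carries two methyl groups. C4 is a plain methylene end. The partner is `[H]/N=[CH:8]/[NH2:6]`. Its carbon C8 sits between two nitrogens and bears one hydrogen, H8. N6 is the amino nitrogen and holds H6. The other nitrogen is joined to C8 by a double bond and keeps its own hydrogen throughout.

Now the products. I see `C[CH:5](C)[CH3:4]` and `N=[C:8]=[NH:6]`. The alkene has taken up two hydrogens. H8 ends on C4, H6 ends on C5. I commit to the bond list. C4-H8 forms. C5-H6 forms. C8-H8 breaks. N6-H6 breaks. N6-C8 rises to a double bond. C5-C4 drops to a single bond.

I trace the reacting atoms at the saddle point: C4, H8, C8, N6, H6, C5, and back to C4. That is a ring of six atoms.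

One set of structures serves for everything below. The saddle point and the minima on both sides were optimised at B3LYP-D3(BJ)/def2-SVP. Every other level is a single point on those structures.

What is open? How high is the barrier at the geometry's own level? What does each of the other levels give? Which way does each shift point, and by how much?

I fix the convention before any energy: what follows is electronic energy at B3LYP-D3(BJ)/def2-SVP in the gas phase wherever nothing else is named, with each barrier counted from the separated molecules.

At the geometry's own level the step has a barrier in electronic energy above the separated molecules at B3LYP-D3(BJ)/def2-SVP in the gas phase that comes to 48.2 kcal/mol. The two sides are separated by a reaction energy of -5.3 kcal/mol in electronic energy between the separate, relaxed molecules of the two sides at B3LYP-D3(BJ)/def2-SVP in the gas phase.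

Now I move on to the second level. I find a barrier in electronic energy above the separated molecules at B3LYP/def2-SVP//B3LYP-D3(BJ)/def2-SVP in the gas phase that comes to 52.8 kcal/mol. The calculation pairs this with a reaction energy of -5.0 kcal/mol in electronic energy between the separate, relaxed molecules of the two sides at B3LYP/def2-SVP//B3LYP-D3(BJ)/def2-SVP in the gas phase. I set the two barriers side by side: at B3LYP-D3(BJ)/def2-SVP, in electronic energy, the D3(BJ) dispersion term lowers the barrier, counted from the separated molecules, by 4.7 kcal/mol.

Then the remaining level. Here the step has a barrier in electronic energy above the separated molecules at M06-2X/def2-TZVP//B3LYP-D3(BJ)/def2-SVP in the gas phase that comes to 59.0 kcal/mol. Beside it stands a reaction energy of -4.9 kcal/mol in electronic energy between the separate, relaxed molecules of the two sides at M06-2X/def2-TZVP//B3LYP-D3(BJ)/def2-SVP in the gas phase. For the shift, set against B3LYP-D3(BJ)/def2-SVP, M06-2X/def2-TZVP//B3LYP-D3(BJ)/def2-SVP raises the barrier, counted from the separated molecules, by 10.8 kcal/mol, both in electronic energy in the gas phase.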